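`CC(=O)[C:7]#[N+:6][O-:4].CC[C:5]#[CH:8]`

An acetyl group sits on C7 and an ethyl group on C5 in the reaction as drawn, `CC(=O)[C:7]#[N+:6][O-:4].CC[C:5]#[CH:8]>>CC[c:5]1[c:7](C(C)=O)[n:6][o:4][cH:8]1`. As drawn, from left to right, this step is a 1,3-dipolar cycloaddition of a nitrile oxide to an alkyne.

On the left stand two separate molecules. The nitrile oxide is an open chain with C7 triple-bonded to N6 and O4 single-bonded to N6. N6 carries a formal positive charge and O4 a formal negative one. The alkyne has C5 triple-bonded to C8, and C8, at the end of the chain, carries a hydrogen. On the right stands a single molecule built around a five-membered ring of three carbons, one nitrogen and one oxygen, with the nitrogen and the oxygen as neighbours. Going round that ring, the atoms run O4, N6, C7, C5, C8. Two bonds are new on the product side. C7-C5 forms between the acetyl-bearing carbon and the ethyl-bearing carbon, and O4-C8 forms between the oxygen and the hydrogen-bearing carbon. None of the bonds drawn between labelled atoms on the left is gone on the right, and the product is drawn with neither formal charge. C7-N6 and C5-C8, triple on the left, are ring bonds on the right.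

Reaction energies are differences between the separate, relaxed molecules of the two sides; the two levels differ in how the energy is computed, not in the structures: the geometries are those of B3LYP-D3(BJ)/def2-SVP; electronic energies in the gas phase are used throughout. For this step the calculation gives a reaction energy of -77.3 kcal/mol at B3LYP/def2-SVP and of -83.9 kcal/mol at B3LYP-D3(BJ)/def2-SVP; the shift is -6.6 kcal/mol. Within the class, over 231 counted steps, the shift has a median of -7.0 kcal/mol, eight of ten from -8.5 kcal/mol to -5.4 kcal/mol; this step is among those counted and lies inside that span. Given a further step of the class, the reaction energy at B3LYP-D3(BJ)/def2-SVP is estimated as the one at B3LYP/def2-SVP less 7.0 kcal/mol; 1.6 kcal/mol is the margin, that span's farthest reach from its median; that margin is on the change of level alone. For this step the rule yields -77.3 kcal/mol less 7.0 kcal/mol, that is -84.3 kcal/mol, against -83.9 kcal/mol at B3LYP-D3(BJ)/def2-SVP, 0.4 kcal/mol away, inside the margin.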